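I begin with what is drawn: `O=C1CC[N+:1](=[CH2:6])[N-:9]1.COC[C:8](C)=[CH2:5]>>COC[C@@:8]1(C)[N:9]2C(=O)CC[N:1]2[CH2:6][CH2:5]1`. In the five-membered ring, N1 carries the positive charge and the exocyclic methylene C6. N9 is bonded to N1, carries the negative charge and sits on the carbonyl carbon. In the other molecule, C5 is a terminal methylene, and C8 bears a methyl group and a methoxymethyl group.

I commit to the bonds. C6-C5 forms and N9-C8 forms. C6-N1 drops to a single bond, and C5-C8 drops to a single bond. The product is drawn with two fused five-membered rings, and C8 is a quaternary carbon there.

As drawn, from left to right, this step is a 1,3-dipolar cycloaddition of an azomethine imine to an alkene.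

The forecaster judged the alkene to be electronically unactivated. It reasoned that the orbital match would be ordinary. It expected distortion of the dipole to govern the barrier. It thought the quaternary centre at C8 would raise the barrier somewhat. The forecaster reasoned that two new sigma bonds would outweigh the lost pi bond and the lost dipole. It expected a downhill step, and it thought the quaternary centre would trim the gain.

Now I need a height for the climb. What follows is electronic energy at ωB97M-V/def2-TZVP on geometries from B3LYP-D3(BJ)/def2-SVP in the gas phase, with each barrier counted from the separated molecules, wherever nothing else is named. The path computed for this step runs through the endo saddle point. The calculation gives a 6.2 kcal/mol barrier at ωB97M-V/def2-TZVP//B3LYP-D3(BJ)/def2-SVP in the gas phase, in electronic energy, above the separated molecules. The blind forecast of 16.0 kcal/mol for the barrier in electronic energy above the separated molecules at ωB97M-V/def2-TZVP//B3LYP-D3(BJ)/def2-SVP in the gas phase lies 9.8 kcal/mol over the calculated value.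

I go through the kinds of energy one at a time. Zero-point energy is my next stop, and there I get an 8.1 kcal/mol barrier at ωB97M-V/def2-TZVP//B3LYP-D3(BJ)/def2-SVP in the gas phase, in electronic energy with zero-point energy, above the separated molecules. Enthalpy comes next, with a 7.3 kcal/mol barrier at ωB97M-V/def2-TZVP//B3LYP-D3(BJ)/def2-SVP in the gas phase, in enthalpy, above the separated molecules. Free energy comes after that, where I have a 22.2 kcal/mol barrier at ωB97M-V/def2-TZVP//B3LYP-D3(BJ)/def2-SVP in the gas phase, in free energy (harmonic, 1 atm), above the separated molecules. I change the treatment of the low modes and land on a 22.3 kcal/mol barrier at ωB97M-V/def2-TZVP//B3LYP-D3(BJ)/def2-SVP in the gas phase, in free energy (low modes after Grimme, 1 atm), above the separated molecules.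

I still owe the standard state. The standard state of a free energy for dissolved species is a fixed reference concentration, the molar one, in place of a gas pressure. With the harmonic treatment, that choice brings me to a 20.3 kcal/mol barrier at ωB97M-V/def2-TZVP//B3LYP-D3(BJ)/def2-SVP in the gas phase, in free energy (harmonic, 1 M), above the separated molecules. Changing both, I arrive at a 20.4 kcal/mol barrier at ωB97M-V/def2-TZVP//B3LYP-D3(BJ)/def2-SVP in the gas phase, in free energy (low modes after Grimme, 1 M), above the separated molecules.

So far every count has started at the separated molecules. Now I move the zero. The two partners can sit together in a complex at the reactant end of the path. Counted from there, I get a 15.2 kcal/mol barrier at ωB97M-V/def2-TZVP//B3LYP-D3(BJ)/def2-SVP in the gas phase, in electronic energy, above the complex of the two partners. The molar count from that same start has an 18.9 kcal/mol barrier at ωB97M-V/def2-TZVP//B3LYP-D3(BJ)/def2-SVP in the gas phase, in free energy (harmonic, 1 M), above the complex of the two partners. Counted from the complex of the two partners the barrier in electronic energy at B3LYP-D3(BJ)/def2-SVP in the gas phase is 11.6 kcal/mol higher than counted from the separated molecules. One caution: in a basis of this size each partner borrows the other's basis functions once the two are close, which lowers the complex and the transition state by a few kcal/mol against the separated molecules (basis-set superposition).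

Where does the step lead? The calculation gives a -35.2 kcal/mol reaction energy at ωB97M-V/def2-TZVP//B3LYP-D3(BJ)/def2-SVP in the gas phase, in electronic energy, between the minima at the two ends of the path. I also find a -30.9 kcal/mol reaction energy at B3LYP-D3(BJ)/def2-SVP in the gas phase, in electronic energy, between the minima at the two ends of the path. I then note a -49.3 kcal/mol reaction energy at ωB97M-V/def2-TZVP//B3LYP-D3(BJ)/def2-SVP in the gas phase, in electronic energy, between the separate, relaxed molecules of the two sides. The blind forecast of -38.0 kcal/mol for the reaction energy in electronic energy between the separate, relaxed molecules of the two sides at ωB97M-V/def2-TZVP//B3LYP-D3(BJ)/def2-SVP in the gas phase lies 11.3 kcal/mol over the calculated value.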